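`C[C:8]1=[CH:6][C@@:2]2(N)N[C@@H:3]12`

Start with the smaller ring: C2, C3 and the nitrogen that bridges them. In the starting material `C[C:8]1=[CH:6][C@@:2]2(N)N[C@@H:3]12` this three-membered ring shares its C2-C3 edge with a four-membered ring made of C2, C3, C8 and C6. C8 carries the methyl group and is drawn with a double bond to C6. C2 carries the amino group. C3 carries a hydrogen.

The product is `C[c:8]1[cH:6][c:2](N)[nH][cH:3]1`, a single five-membered ring that holds the nitrogen, C2, C6, C8 and C3. Comparing the two drawings, the bond shared by the two small rings, C2-C3, breaks. Nothing new has to form; the two small rings simply open into one ring once the shared edge is gone. The neighbours of that edge readjust in the drawing as well, and the whole change reads `C[C:8]1=[CH:6][C@@:2]2(N)N[C@@H:3]12>>C[c:8]1[cH:6][c:2](N)[nH][cH:3]1`.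

That leaves a handful of plain questions for somebody who wants to know how this opening goes. How long is C2-C3 as the energy goes up? Where on the way does the top of the hill lie? Is there a stop on the way, or is it one continuous motion? And how high is the hill?

Two conventions are needed for what comes next. For the energies, barriers are counted from the minimum at the reactant end of the path; unless something else is named they are given in electronic energy, in the gas phase, at B3LYP-D3(BJ)/def2-SVP. For the bonds, by bond order is meant the Wiberg bond order in the IAO basis, by charge the IAO charge.

On the matter of a stop, the path runs in one stage.

Now walk along it with an eye on the shared edge of the two rings. The thing to watch is the distance between C2 and C3 and how much bonding remains between them. On the reactant side of the hill, at 24% of the stretch of the path in which the bonds change the electronic energy at B3LYP-D3(BJ)/def2-SVP in the gas phase is 9.7 kcal/mol above the minimum at the reactant end of the path, with C2-C3 at 1.64 Å (bond order 0.77).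

The next thing to look for is the place where the energy stops going up. According to the calculation, the transition state comes at 63% of the stretch of the path in which the bonds change. As a description of that place, judged by how far the bond changes have come, the transition state is central. For the breaking bond itself, C2-C3 reaches half of its change at 56% of the stretch of the path in which the bonds change.

Beyond the top the same two atoms are still the ones to watch. What is left between them on the product side? There, at 76% of the stretch of the path in which the bonds change the electronic energy at B3LYP-D3(BJ)/def2-SVP in the gas phase is 15.2 kcal/mol above the minimum at the reactant end of the path, with C2-C3 at 1.95 Å (bond order 0.34).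

What remains is the height of the hill. The path just followed has a barrier of 15.9 kcal/mol in electronic energy above the minimum at the reactant end of the path at B3LYP-D3(BJ)/def2-SVP in the gas phase. Energies recomputed on the same geometries give a barrier of 19.4 kcal/mol in electronic energy above the minimum at the reactant end of the path at ωB97M-V/def2-TZVP//B3LYP-D3(BJ)/def2-SVP in the gas phase.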